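`CC(=O)/[CH:5]=[N+:7](/C)[O-:1].CC(=O)OCC[C:9]#[CH:2]`

The ring to keep in view is O1, N7, C5, C9 and C2, five reacting atoms at the saddle point of `CC(=O)/[CH:5]=[N+:7](/C)[O-:1].CC(=O)OCC[C:9]#[CH:2]>>CC(=O)OCC[C:9]1=[CH:2][O:1][N:7](C)[C@H:5]1C(C)=O`. Left side, first molecule: C5 carries one hydrogen and an acetyl group and has a double bond to N7. N7 has a methyl group and a formal plus charge, and O1, bonded to N7, has a formal minus charge. Second molecule: C9 and C2 share a triple bond, C2 is the terminal carbon with its hydrogen, and C9 carries a two-carbon chain ending in an acetate ester. Two bonds form: C5-C9 and O1-C2. C5-N7 drops to a single bond, and C9-C2 is a double bond in the product as drawn. N7 and O1 carry no formal charge there.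

The step drawn here, read from left to right, is a 1,3-dipolar cycloaddition of a nitrone to an alkyne.

At the saddle point the carbonyl group on C5 is s-trans: its oxygen is on the side of its bond to C5 away from the double bond C5-N7. The saddle point and the minima on both sides were optimised at B3LYP-D3(BJ)/def2-SVP, and every other level here is a single point on those geometries. Open questions for later me: how far does the barrier differ at each of the other levels, and in which direction? What value does it take at each? And what reaction energy does each level give?

The level is B3LYP-D3(BJ)/def2-SVP in the gas phase, the energies are given in electronic energy and a barrier is counted from the separated molecules, unless something else is named.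

Shifts come first, level by level. Take the level that differs from the geometry's own in its basis set alone. With B3LYP-D3(BJ)/def2-SVP as the reference, B3LYP-D3(BJ)/6-31G(d)//B3LYP-D3(BJ)/def2-SVP moves the barrier, counted from the separated molecules, by no more than 0.3 kcal/mol, in electronic energy in the gas phase: the two values count as about the same. The next level has that same basis set, and its name lacks the dispersion tag. With B3LYP-D3(BJ)/def2-SVP as the reference, B3LYP/6-31G(d)//B3LYP-D3(BJ)/def2-SVP gives a barrier, counted from the separated molecules, that is 11.3 kcal/mol higher, in electronic energy in the gas phase. Now another functional, on the geometry's own basis set. With B3LYP-D3(BJ)/def2-SVP as the reference, ωB97X-D/def2-SVP//B3LYP-D3(BJ)/def2-SVP gives a barrier, counted from the separated molecules, that is 2.7 kcal/mol higher, in electronic energy in the gas phase. The remaining level has another functional and another basis set as well. With B3LYP-D3(BJ)/def2-SVP as the reference, ωB97M-V/def2-TZVP//B3LYP-D3(BJ)/def2-SVP gives a barrier, counted from the separated molecules, that is 5.7 kcal/mol higher, in electronic energy in the gas phase.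

Now the barriers themselves, in the same sequence, with the geometry's own level at the head. The step has a barrier of 4.0 kcal/mol at B3LYP-D3(BJ)/def2-SVP in the gas phase, in electronic energy, above the separated molecules. Next in line comes a barrier of 3.7 kcal/mol at B3LYP-D3(BJ)/6-31G(d)//B3LYP-D3(BJ)/def2-SVP in the gas phase, in electronic energy, above the separated molecules. The level after it yields a barrier of 15.3 kcal/mol at B3LYP/6-31G(d)//B3LYP-D3(BJ)/def2-SVP in the gas phase, in electronic energy, above the separated molecules. Then the step has a barrier of 6.7 kcal/mol at ωB97X-D/def2-SVP//B3LYP-D3(BJ)/def2-SVP in the gas phase, in electronic energy, above the separated molecules. The sequence closes with a barrier of 9.7 kcal/mol at ωB97M-V/def2-TZVP//B3LYP-D3(BJ)/def2-SVP in the gas phase, in electronic energy, above the separated molecules.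

Now the reaction energies, product against reactants, again level by level. The geometry's own level gives a reaction energy of -51.3 kcal/mol at B3LYP-D3(BJ)/def2-SVP in the gas phase, in electronic energy, between the separate, relaxed molecules of the two sides. Next in line comes a reaction energy of -52.4 kcal/mol at B3LYP-D3(BJ)/6-31G(d)//B3LYP-D3(BJ)/def2-SVP in the gas phase, in electronic energy, between the separate, relaxed molecules of the two sides. The level after it yields a reaction energy of -42.4 kcal/mol at B3LYP/6-31G(d)//B3LYP-D3(BJ)/def2-SVP in the gas phase, in electronic energy, between the separate, relaxed molecules of the two sides. Then the step has a reaction energy of -57.3 kcal/mol at ωB97X-D/def2-SVP//B3LYP-D3(BJ)/def2-SVP in the gas phase, in electronic energy, between the separate, relaxed molecules of the two sides. The sequence closes with a reaction energy of -52.0 kcal/mol at ωB97M-V/def2-TZVP//B3LYP-D3(BJ)/def2-SVP in the gas phase, in electronic energy, between the separate, relaxed molecules of the two sides.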